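`Fc1ccccc1[C:6]#[N+:7][S-:1].C[C:5]#[C:8]C(F)(F)F>>C[c:5]1[c:6](-c2ccccc2F)[n:7][s:1][c:8]1C(F)(F)F`

`COC(=O)C[C:6]#[N+:7][S-:1].C[C:5]#[C:8]C(F)(F)F>>COC(=O)C[c:6]1[n:7][s:1][c:8](C(F)(F)F)[c:5]1C`

One class holds both reactions shown: taken from left to right as drawn, either one is a 1,3-dipolar cycloaddition of a nitrile sulfide to an alkyne.

Both reactions have the same alkyne on the left-hand side, with a methyl group on C5 and a trifluoromethyl group on C8. Its partner in both is a nitrile sulfide, a chain of C6, N7 and S1 with a triple bond between C6 and N7, a positive formal charge on N7 and a negative one on S1. The right-hand side of each holds a single neutral molecule with a five-membered ring of S1, N7, C6, C5 and C8. This ring has two bonds that the left-hand side lacks: C6-C5 and S1-C8 form. The triple bonds between C6 and N7 and between C5 and C8 are gone, each of these atom pairs now being neighbours in the ring, and the two formal charges are gone as well. The one group that is changed is the group on C6. In the 2-fluorophenyl member it is a 2-fluorophenyl group, bonded to C6 through a ring carbon, with the fluorine on the neighbouring ring carbon. In the (methoxycarbonyl)methyl member it is a (methoxycarbonyl)methyl group, bonded to C6 through its methylene carbon, with the ester group beyond that carbon. On each side the group thus sits directly on C6, an atom whose bonds change; on the right-hand side C6 is the ring atom between N7 and C5.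

Only the level changes; the reaction energies stay electronic and in the gas phase; a reaction energy is, for both members, the difference between the separate, relaxed molecules of the two sides, left-hand side subtracted from right-hand side; two reaction energies within 1.0 kcal/mol of each other are too close to call; otherwise the more negative one is named as the lower; the same structures, those optimised at B3LYP-D3(BJ)/def2-SVP, are used at both levels. The 2-fluorophenyl member's reaction energy at B3LYP-D3(BJ)/def2-SVP amounts to -78.9 kcal/mol, the (methoxycarbonyl)methyl member's to -83.9 kcal/mol: the (methoxycarbonyl)methyl member is lower in reaction energy by 5.0 kcal/mol. Taken at B3LYP-D3(BJ)/def2-TZVP, the reaction energy is -75.6 kcal/mol in the 2-fluorophenyl member's case and -80.5 kcal/mol in the (methoxycarbonyl)methyl member's: a difference of 4.9 kcal/mol, and the (methoxycarbonyl)methyl member lies lower. The difference, the (methoxycarbonyl)methyl member's reaction energy less the 2-fluorophenyl member's, is what a formal exchange would cost or give: the (methoxycarbonyl)methyl member's reaction forwards together with the 2-fluorophenyl member's backwards. As the level changes, the 2-fluorophenyl member's reaction energy shifts by +3.3 kcal/mol, the (methoxycarbonyl)methyl member's by +3.4 kcal/mol; the difference between the two changes by 0.1 kcal/mol, from -5.0 kcal/mol to -4.9 kcal/mol. From 281 reactions of this class 363 pairs were formed and counted: signs aside, the median is 2.7 kcal/mol for a reaction energy's shift and 0.3 kcal/mol for a difference's change, and 0.7 kcal/mol bounds the change in eight pairs out of ten; for the 186 pairs that can be ranked at B3LYP-D3(BJ)/def2-SVP, the ranking at B3LYP-D3(BJ)/def2-TZVP is the same in 179, reversed in none and too close to call in 7; that count includes this pair. If the pair is a new one of this class, the difference at B3LYP-D3(BJ)/def2-SVP serves as the estimate at B3LYP-D3(BJ)/def2-TZVP, to within 0.7 kcal/mol eight times out of ten; the lower member stays the lower in 179 of 186 pairs that can be ranked; single reaction energies are shifted at least twice as much, 2.7 kcal/mol against 0.3 kcal/mol in the median; the accuracy of either level is not what these counts test. This pair: a change of 0.1 kcal/mol in the difference, within the 0.7 kcal/mol that covers eight pairs in ten; the (methoxycarbonyl)methyl member stays the lower member, at B3LYP-D3(BJ)/def2-SVP and at B3LYP-D3(BJ)/def2-TZVP.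

How often such an estimate holds was counted on some computed cases of the class; for further cases it may hold less often.

On the same geometries the more reliable ωB97M-V/def2-TZVP gives reaction energies of -86.9 kcal/mol for the 2-fluorophenyl member and -89.8 kcal/mol for the (methoxycarbonyl)methyl member.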